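The forecaster saw the structures of this step, the bonds that change, the level and the medium. It saw no number of any calculation.

The step as drawn: `[CH2:7]([Br:5])CCC[N:9]([C@H](C(=O)NC)[C@H](O)C)Cc1ccc(cc1)OCc1ccccc1>>C([C@@H]([N+:9]1(CCC[CH2:7]1)Cc1ccc(OCc2ccccc2)cc1)[C@H](O)C)(=O)NC.[Br-:5]`. This is a cyclisation in which an amine expels bromide from its own chain.

In the reactant, N9 bears three carbon groups: a benzyl group whose ring carries a benzyloxy group, a carbon with an amide group and a hydroxyl-bearing neighbour, and a four-carbon chain that ends in C7, which bears Br5. Two bonds change: N9-C7 forms and C7-Br5 breaks. The ammonium ring drawn in the product has five atoms. N9 bears a formal positive charge in the product, and bromide stands apart as an anion.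

What should the step cost? The forecaster reasoned that a neutral molecule becomes separated charges here. The forecaster thought that in the gas phase only the molecule itself would pay for that separation. The forecaster judged such a step costly and expected a late transition state with much of the charge developed.

What should ease that cost? The forecaster reasoned that a five-membered ring should close cheaply and that bromide should be a good leaving group. The forecaster expected the hydroxyl group and the amide hydrogen to reach toward the departing bromide. It thought that the reactant might have to give up a contact of its hydroxyl group. It assumed that the tether would bend the attack away from a straight line. The forecaster concluded with one figure for the free energy barrier. It reasoned that a late transition state should have C7-Br5 stretched beyond its normal length and N9-C7 fairly short.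

How high does the barrier lie? Behind energies and coordinates stands OrbMol v2, a neural network potential. In what comes now, counting starts at the minimum on the reactant side, with gas-phase free energy (298 K, 1 atm, low modes treated after Grimme). For this ring closure, the calculation returns a barrier that comes to 32.0 kcal/mol. The blind guess of 22.0 kcal/mol for the barrier ended up 10.0 kcal/mol too low. The closure of the ring carries a reaction energy of 6.5 kcal/mol between the two end minima, with the products together as an ion pair. A single initial conformer lies behind the barrier.

How far have the two bonds changed at the transition state? GFN2-xTB yielded the Wiberg bond orders. The bonding comes out with an N9-C7 bond order of 0.30 in the transition structure and a C7-Br5 bond order of 0.58. By these bond orders, the transition state lies earlier than the forecaster expected.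

What of the bond that breaks? The optimised structures give C7-Br5 of length 1.95 Å at the path's reactant end and C7-Br5 at 2.44 Å at the saddle point. The guess of 2.60 Å for C7-Br5 turned out 0.16 Å too long.

And the bond that forms? The computed structures have N9-C7 of length 1.53 Å at the end of the path and N9-C7 at 2.07 Å in the transition state. The forecast of 2.08 Å for N9-C7 proved 0.01 Å too long. The potential was fitted to ωB97M-V in def2-TZVPD. The uphill reaction energy belongs to the gas phase. A polar solvent stabilises the ammonium and bromide ions, and there such a ring closure runs downhill.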